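Question: for four members of one ring fragmentation that differ in a single group, how high is each barrier, and what else changes from member to member?

Answer: start with the atoms around the reacting ring, drawn here for the cyclopentyl member as `CC(C)(C1CCCC1)[c:3]1[n:1][s:9][c:6](=O)[o:8]1`. C3 carries a quaternary carbon outside the ring, and C6 carries a doubly bonded oxygen. In every member the quaternary carbon bears two methyl groups. Its fourth bond goes to the group that varies: a cyclopentyl ring in `CC(C)(c1nsc(=O)o1)C1CCCC1`, an isobutyl group in `CC(C)CC(C)(C)c1nsc(=O)o1`, an ethyl group in `CCC(C)(C)c1nsc(=O)o1` and a dimethoxymethyl group in `COC(OC)C(C)(C)c1nsc(=O)o1`.

Each reactant holds a five-membered ring. Its atoms run C3, N1, S9, C6 and O8, and O8 closes back onto C3. C3 therefore sits between N1 and O8, and C6 sits between S9 and O8.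

The reaction is the same in all four, written for the cyclopentyl member as `CC(C)(C1CCCC1)[c:3]1[n:1][s:9][c:6](=O)[o:8]1>>CC(C)(C1CCCC1)[C:3]#[N+:1][S-:9].O=[C:6]=[O:8]`. Two bonds of the ring break: C3-O8 and S9-C6. C6-O8 rises to a double bond. C6 and its two oxygens leave as carbon dioxide, `O=C=O`. The other fragment, `CC(C)([C:3]#[N+:1][S-:9])C1CCCC1`, is drawn with a triple bond from C3 to N1, a formal positive charge on N1 and a formal negative charge on S9.

The members differ in one group, and that group stands two bonds from C3. Three of the groups are plain hydrocarbons: cyclopentyl, isobutyl and ethyl. The dimethoxymethyl group stands apart, with two methoxy oxygens on the carbon joined to the quaternary centre. Among the hydrocarbons, the cyclopentyl group branches at that same carbon, the isobutyl group branches one carbon further out, and the ethyl group has no branch.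

The forecaster reasoned that all differences should be small. It reasoned that the two oxygens of the dimethoxymethyl group would pull electron density through the saturated carbon. That pull should slightly destabilise positive charge developing at C3, and the forecaster concluded that this member would have the highest barrier. The three hydrocarbon groups were thought to be alike electronically. The forecaster judged that the room each one takes up near the ring would set their order. It reasoned that a reactant pressed hard by its group would open most easily, since the ring would give way to a slim linear fragment. The cyclopentyl group was thought to press hardest on the ring. The isobutyl group should press less, with its branch further out, and the ethyl group should gain the least. The forecaster expected that the barriers would rise from cyclopentyl through isobutyl and ethyl to dimethoxymethyl.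

Barriers are counted from the reactant at its lowest located minimum; unless something else is named they are given in electronic energy, in the gas phase, at ωB97M-V/def2-TZVP//B3LYP-D3(BJ)/def2-SVP. The blind forecast that the barriers would rise in the order the cyclopentyl member, the isobutyl member, the ethyl member and the dimethoxymethyl member does not hold: in rising order of the barrier in electronic energy above the reactant at its lowest located minimum at ωB97M-V/def2-TZVP//B3LYP-D3(BJ)/def2-SVP in the gas phase: the cyclopentyl member, 36.5 kcal/mol, and the dimethoxymethyl member, 36.6 kcal/mol, about the same; the ethyl member, 37.8 kcal/mol, and the isobutyl member, 38.1 kcal/mol, about the same. The series covers a range of 1.6 kcal/mol between the lowest and the highest value of the barrier in electronic energy above the reactant at its lowest located minimum at ωB97M-V/def2-TZVP//B3LYP-D3(BJ)/def2-SVP in the gas phase in the series. Beside it stands a range of 1.9 kcal/mol between the lowest and the highest value of the barrier in electronic energy above the reactant at its lowest located minimum at B3LYP-D3(BJ)/def2-SVP in the gas phase in the series.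

Which other quantity changes from member to member? Take the energy of the whole step. Across the members, in rising order of the reaction energy in electronic energy between the separate, relaxed molecules of the two sides at ωB97M-V/def2-TZVP//B3LYP-D3(BJ)/def2-SVP in the gas phase: the cyclopentyl member, 19.7 kcal/mol; the dimethoxymethyl member, 21.3 kcal/mol, and the ethyl member, 21.8 kcal/mol, and the isobutyl member, 21.9 kcal/mol, about the same.

Now turn to the saddle points themselves, beginning with the two bonds that break. Charges are IAO charges and bond orders are Wiberg bond orders in the IAO basis, at B3LYP-D3(BJ)/def2-SVP. For the position on the path, the transition state is late in all four members. The optimised cyclopentyl structure has 2.07 Å for C3-O8 and 2.17 Å for S9-C6 at the transition state of the cyclopentyl member. Read against each other, at the transition state of the cyclopentyl member, S9-C6 is less advanced than C3-O8. The isobutyl member comes to 2.07 Å for C3-O8 and 2.16 Å for S9-C6 at the transition state of the isobutyl member, and at the transition state of the isobutyl member, C3-O8 is further along than S9-C6. The ethyl group goes with 2.07 Å for C3-O8 and 2.17 Å for S9-C6 at the transition state of the ethyl member; at the transition state of the ethyl member, C3-O8 is further along than S9-C6. With its two methoxy oxygens, the dimethoxymethyl member shows 2.08 Å for C3-O8 and 2.14 Å for S9-C6 at the transition state of the dimethoxymethyl member, and at the transition state of the dimethoxymethyl member, S9-C6 is less advanced than C3-O8.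

What remains is the charge on the atoms that part company, S9, C6 and O8. The cyclopentyl member carries 0.09 e on S9 at the transition state of the cyclopentyl member, 0.51 e on C6 and -0.45 e on O8. The dimethoxymethyl member carries 0.11 e on S9 at the transition state of the dimethoxymethyl member, 0.50 e on C6 and -0.46 e on O8.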